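What happens in this step, and what barrier do the two calculations give it?

Start with the drawing, `COC[C:9](/[CH:4]=[N:1]/C)=[CH:6]/[O:7][SiH:3](C)C>>COC/[C:9](=[CH:4]/[N:1](C)[SiH:3](C)C)[CH:6]=[O:7]`. On the left, O7 is bonded to C6 and to Si3, and Si3 bears one hydrogen and two methyl groups. N1 bears a methyl group and is double-bonded to C4. C4 and C6 each carry one hydrogen, and both are attached to C9, which also bears a methoxymethyl group. C9 is double-bonded to C6, and C4-C9 is drawn as a single bond. O7 and N1 stand at the two ends of the chain O7, C6, C9, C4, N1. As drawn, from left to right, this step is a 1,5-shift of a silyl group from oxygen to nitrogen.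

O7-Si3 breaks and N1-Si3 forms. N1-C4 drops to a single bond, C4-C9 rises to a double bond, C9-C6 drops to a single bond, and C6-O7 rises to a double bond. In the product, `COC/[C:9]([CH:6]=[O:7])=[CH:4]/[N:1](C)[SiH:3](C)C`, N1 bears the methyl group, C4 and Si3, and O7 is the carbonyl oxygen of an aldehyde group on C9.

The geometries come from B3LYP-D3(BJ)/def2-SVP; the barriers, electronic energies in the gas phase, count from the reactant at its lowest located minimum. +1.1 kcal/mol: by so much this step's barrier moves from B3LYP-D3(BJ)/def2-SVP, 3.5 kcal/mol, to B3LYP-D3(BJ)/def2-TZVP, 4.6 kcal/mol. In its class 38 steps are computed alike, median move +1.2 kcal/mol; eight of ten are found in the span from +0.8 kcal/mol to +2.8 kcal/mol: this step lies inside that span. A median move of +1.2 kcal/mol is less than the scatter around it: the allowance counts for more than the median; for a next step computed alike, put the B3LYP-D3(BJ)/def2-TZVP barrier at the B3LYP-D3(BJ)/def2-SVP barrier plus the class's median, allowance 1.6 kcal/mol: it held in eight of ten or more of these steps. This step itself: 3.5 kcal/mol at B3LYP-D3(BJ)/def2-SVP against 4.6 kcal/mol at B3LYP-D3(BJ)/def2-TZVP, 1.1 kcal/mol apart; with the median added 4.7 kcal/mol, 0.1 kcal/mol apart: within the allowance. This step does not belong to the 38 steps counted.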